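In `O=[C:5]([CH:6]=[N+:8]=[N-:1])[CH2:2]Cc1cccc(Cl)c1>>[N:1]#[N:8].O=[C:5]=[CH:6][CH2:2]Cc1cccc(Cl)c1`, the carbonyl carbon C5 bears the oxygen and stands between two carbons: C2, a methylene end of the side chain, and C6, which carries one hydrogen and the diazo group. C6 is bonded to N8, and N8 to the terminal N1; as drawn, N8 has a formal plus charge and N1 a formal minus charge. C2 is joined to a second methylene group, which holds a six-membered benzene ring with chlorine meta to the chain.

What leaves? The right side of the arrow holds dinitrogen, made of N1 and N8, so C6-N8 breaks and N8-N1 rises to a triple bond.

What happens to the carbon skeleton? In the reactant C2 is bonded to C5, and in the ketene C2 is bonded to C6. So C2-C5 breaks and C2-C6 forms: the methylene carbon shifts from the carbonyl carbon to the diazo carbon and takes the rest of the chain and the ring with it.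

What becomes of C5 and C6? C5-C6 rises to a double bond and C5 keeps its double bond to oxygen, so the chain ends in a ketene, with C6 bonded to C5, C2 and one hydrogen.

How many bonds are made and broken? One bond forms and two break, and all of this happens in the same step: one saddle point joins the diazo ketone to the ketene and dinitrogen, in a Wolff rearrangement.

How high is that saddle point?

Each number in a solvent rests on single points at the gas-phase geometries, in electronic energy at B3LYP-D3(BJ)/def2-SVP, and is set against the gas phase; the barrier is counted from the minimum at the reactant end of the path; up to 0.5 kcal/mol counts as about the same.

The calculation assigns this rearrangement a barrier of 44.3 kcal/mol in the gas phase.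

The conductor-like model lowers the barrier by 1.2 kcal/mol in acetonitrile and lowers it by 0.7 kcal/mol in toluene.

SMD lowers the barrier by 0.5 kcal/mol in acetonitrile and raises it by 0.6 kcal/mol in toluene: the first counts as about the same as in the gas phase.

For toluene SMD leaves the barrier 1.3 kcal/mol above the conductor-like model's, the larger of the two gaps between the models.

The charges are IAO charges.

The labelled atoms are the methylene carbon C2, the carbonyl carbon C5, the diazo carbon C6 and the two nitrogens N8 and N1, and at them C2-C6 forms, C2-C5 and C6-N8 break, C5-C6 rises to a double bond and N8-N1 rises to a triple bond.

Signs aside, the labelled atoms bear 0.34 e less charge at the transition state than at the reactant end of the path.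

Of every 100 steps computed alike whose labelled atoms bear over 0.10 e less charge, signs aside, at the transition state, acetonitrile in the conductor-like model lowers the barrier in 31, leaves it about the same in 36 and raises it in 33: this step is one of the 31 with the lower barrier; in SMD acetonitrile leaves this step's barrier about the same. This step's gas-phase barrier is better taken from ωB97M-V/def2-TZVP, which on the same geometries gives 34.3 kcal/mol.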